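What can be settled from the drawings alone, before any number? The fluoro member runs as `Br[c:7]1[cH:4][cH:3]o[cH:5]1.FC[CH:1]=[O:8]>>FC[C@H:1]1[C@@H:3]2O[C@@H:5]([C:7](Br)=[CH:4]2)[O:8]1`, and the difluoromethyl member runs as `Br[c:7]1[cH:4][cH:3]o[cH:5]1.FC(F)C[CH:1]=[O:8]>>FC(F)C[C@H:1]1[C@@H:3]2O[C@@H:5]([C:7](Br)=[CH:4]2)[O:8]1`. Both start from the same bromofuran, `Br[c:7]1[cH:4][cH:3]o[cH:5]1`, whose C7 carries the bromine and stands next to C5. C1 and O8 are the carbonyl carbon and oxygen of the aldehyde. Two bonds form: C3-C1 and C5-O8. C1-O8 drops to a single bond, and C4-C7 rises to a double bond. The transition state is endo in both members, with six reacting atoms in its ring.

Where does the one change sit? It sits on the aldehyde, in the group attached to C1, an atom that gains a bond. In the fluoro member, the carbon joined to C1 carries one fluorine. In the difluoromethyl member, that carbon is a methylene, and the carbon beyond it carries two fluorines.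

What should this change do? The forecaster reasoned that a pull on the carbonyl should make the aldehyde a better partner for the furan. The forecaster argued that one fluorine on the neighbouring carbon would pull strongly. It reasoned that two fluorines one carbon out would have their effect damped by the extra bond. It also expected the longer chain to count against the difluoromethyl member in the endo arrangement. The forecaster concluded that the fluoro member would have the lower barrier, and that a definite gap would separate the two.

Now the energies: energies are given in electronic energy at ωB97M-V/def2-TZVP//B3LYP-D3(BJ)/def2-SVP in the gas phase and a barrier is counted from the separated molecules, unless something else is named. On the order of the two members, the blind forecast that the fluoro member would have the lower barrier holds: the barrier in electronic energy above the separated molecules at ωB97M-V/def2-TZVP//B3LYP-D3(BJ)/def2-SVP in the gas phase for the difluoromethyl member, 23.0 kcal/mol, is higher than that for the fluoro member, 21.2 kcal/mol. The blind forecast of 1.5 kcal/mol for the gap by which the fluoro member would lie below the other, both barriers taken in electronic energy above the separated molecules at ωB97M-V/def2-TZVP//B3LYP-D3(BJ)/def2-SVP in the gas phase, came out 0.3 kcal/mol too small, which counts as a hit.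

What, then, does exchanging one group for the other do to the barrier? In the calculation, the barrier in electronic energy above the separated molecules at ωB97M-V/def2-TZVP//B3LYP-D3(BJ)/def2-SVP in the gas phase of the difluoromethyl member lies 1.8 kcal/mol above that of the fluoro member.

A barrier alone says nothing about the structure at its top, and that has to be looked at separately. The changed group stands on C1. The bond to ask about next is C3-C1, then C5-O8. To judge them, note that bond orders are Wiberg bond orders in the IAO basis, at B3LYP-D3(BJ)/def2-SVP. What do the distances and the progress of these two bonds look like in each member? The two members are about the same in the C3-C1 distance, the C5-O8 distance, the mean share of their change in bond order that the two forming bonds have made and the synchronicity, all at the transition state.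

Where on the path does the saddle point lie? The transition state is central in both members.

Where does the step end? For the two products, the reaction energy in electronic energy between the separate, relaxed molecules of the two sides at ωB97M-V/def2-TZVP//B3LYP-D3(BJ)/def2-SVP in the gas phase for the fluoro member, -2.6 kcal/mol, and that for the difluoromethyl member, -2.4 kcal/mol, are about the same.

One doubt remains: how far does the effect hang on the level of the energy? The barrier in electronic energy above the separated molecules at B3LYP-D3(BJ)/def2-SVP in the gas phase for the difluoromethyl member, 20.4 kcal/mol, is higher than that for the fluoro member, 19.0 kcal/mol.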